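The azide `CC[N:8]=[N+:9]=[N-:4]` carries an ethyl group on N8. Its chain of three nitrogens runs from N8 through N9 to the terminal N4; as drawn, N9 bears the formal positive charge and N4 the formal negative charge. The alkene `[CH2:2]=[C:7](C)S(C)(=O)=O` has two unlike carbons. C7 bears a methyl group and a methylsulfonyl group and has no hydrogen, while C2 is a methylene end with two hydrogens. With labels on the reacting atoms, the step reads `CC[N:8]=[N+:9]=[N-:4].CS(=O)(=O)[C:7](C)=[CH2:2]>>CC[N:8]1[N:9]=[N:4][CH2:2][C@@:7]1(C)S(C)(=O)=O`.

As drawn, from left to right, this step is a 1,3-dipolar cycloaddition of an azide to an alkene.

The drawing fixes which atoms meet. N8, with its ethyl group, joins C7, and the terminal N4 joins the methylene carbon C2. Two bonds form, N8-C7 and N4-C2. C7-C2 drops to a single bond, and so does N8-N9. The drawn product `CCN1N=NC[C@@]1(C)S(C)(=O)=O` holds a ring of five atoms. Its quaternary ring carbon keeps the methyl group and the methylsulfonyl group and is drawn as a stereocentre.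

Numbers now have to come in. Here the level is B3LYP-D3(BJ)/def2-SVP in the gas phase, the energies are given in electronic energy and a barrier is counted from the complex of the two partners, unless something else is named. Likewise, charges are IAO charges and bond orders are Wiberg bond orders in the IAO basis.

The two gaps to watch are N8-C7 and N4-C2. In the calculation, 2% into the stretch of the path in which the bonds change, the electronic energy at B3LYP-D3(BJ)/def2-SVP in the gas phase stands at 7.4 kcal/mol above the complex of the two partners; N8-C7 is 2.51 Å long (bond order 0.06), N4-C2 is 2.57 Å long (0.07).

Where does the transition state lie? 48% of the stretch of the path in which the bonds change lies before the transition state.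

How high does it stand? The calculation gives a 17.7 kcal/mol barrier at B3LYP-D3(BJ)/def2-SVP in the gas phase, in electronic energy, above the complex of the two partners. Beside it stands a 21.8 kcal/mol barrier at ωB97M-V/def2-TZVP//B3LYP-D3(BJ)/def2-SVP in the gas phase, in electronic energy, above the complex of the two partners.

Taken over both forming bonds, how far has the change in bond order come at that saddle point? At the transition state the two forming bonds stand, on average, at 39% of their change in bond order; under 40% counts as early and over 60% as late, so it is early; the per cent of the stretch measures something else, the place on the way. The path runs in one stage.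

On the descent, the atoms to look at are again N8 and C7, then N4 and C2. In the computed path, 75% into the stretch of the path in which the bonds change, the electronic energy at B3LYP-D3(BJ)/def2-SVP in the gas phase stands at 7.4 kcal/mol above the complex of the two partners; N8-C7 is 1.88 Å long (bond order 0.66), N4-C2 is 1.68 Å long (0.82).

From the point at 75% of that stretch the energy has 26.9 kcal/mol yet to fall to the minimum at the product end of the path. For the step as a whole, the calculation yields a reaction energy of -19.5 kcal/mol at B3LYP-D3(BJ)/def2-SVP in the gas phase, in electronic energy, between the minima at the two ends of the path.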